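`[CH2:8]=[O+:3][O-:6].Clc1cccc([CH:9]=[CH2:2])c1>>Clc1cccc([C@@H:9]2[O:6][O:3][CH2:8][CH2:2]2)c1`

`[CH2:8]=[O+:3][O-:6].C1CC1[CH:9]=[CH2:2]>>C1CC1[C@H:9]1[O:6][O:3][CH2:8][CH2:2]1`

One class holds both reactions shown: taken from left to right as drawn, either one is a 1,3-dipolar cycloaddition of a carbonyl oxide to an alkene.

Note to self: one group is swapped between the two structures, and that is the single change: the 3-chlorophenyl member carries a 3-chlorophenyl group on C9, the cyclopropyl member a cyclopropyl group on C9. The left-hand side of each reaction holds two molecules. One is the carbonyl oxide, with C8 double-bonded to O3, O3 bonded to O6, a formal plus charge on O3 and a formal minus charge on O6. The other is the alkene, with C9 double-bonded to the methylene end C2. The right-hand side holds one neutral molecule, with a five-membered ring in which two oxygen atoms are bonded to each other. In both members, C8-C2 forms and O6-C9 forms. C8-O3 drops to a single bond, C2-C9 drops to a single bond, and the formal charges are gone. The changed group sits directly on C9, an atom whose bonds change: on the left-hand side on the alkene carbon, on the right-hand side on the ring carbon bonded to O6 and C2. In the 3-chlorophenyl member, the chlorine stands further off, at the meta position of the group's own ring.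

Neither the kind of energy nor the level changes: each number is an electronic reaction energy at B3LYP-D3(BJ)/def2-SVP; the four numbers rest on the structures optimised in the gas phase; either member's reaction energy is a difference between the separate, relaxed molecules of the two sides: right-hand side less left-hand side; lower means more negative or less positive, and a lower member is named only where the two differ by more than 1.0 kcal/mol.

In the gas phase the reaction energy of the 3-chlorophenyl member is -65.9 kcal/mol and that of the cyclopropyl member -68.2 kcal/mol: a difference of 2.3 kcal/mol, and the cyclopropyl member lies lower.

The 3-chlorophenyl member has a reaction energy of -63.5 kcal/mol in a conductor-like polarizable continuum model of toluene, the cyclopropyl member one of -66.0 kcal/mol: the cyclopropyl member is lower in reaction energy by 2.5 kcal/mol.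

Subtracting the 3-chlorophenyl member's reaction energy from the cyclopropyl member's gives the energy of a formal exchange: the cyclopropyl member's reaction forwards, the 3-chlorophenyl member's backwards.

On going from the gas phase to the conductor-like model of toluene the reaction energy of the 3-chlorophenyl member shifts by +2.4 kcal/mol, the one of the cyclopropyl member by +2.2 kcal/mol; with its sign, the difference is -2.3 kcal/mol before and -2.5 kcal/mol after the change, 0.2 kcal/mol apart.

The count for this class covers 196 pairs built from 175 reactions: the median shift of a reaction energy is 2.3 kcal/mol in size, the median change of a difference 0.3 kcal/mol; eight in ten differences change by 0.6 kcal/mol or less; a lower member can be named in the gas phase in 136 pairs: in the conductor-like model of toluene the same member is lower in 130, the other in none, and the call is too close in 6; this pair was itself counted.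

In the case of one more pair from this class, the difference in the conductor-like model of toluene can be put equal to the one in the gas phase, a rule that is off by 0.6 kcal/mol or less eight times out of ten; of the 136 ranked pairs the ranking survives in 130; for a single reaction energy the median shift is 2.3 kcal/mol, two times the difference's 0.3 kcal/mol or more; the 0.6 kcal/mol reflects how the differences scatter, not how accurate the continuum model is.

For this pair the rule is off by 0.2 kcal/mol, a miss within the 0.6 kcal/mol that covers eight pairs in ten; in the gas phase as in the conductor-like model of toluene, the lower reaction energy belongs to the cyclopropyl member.

How often such an estimate holds was counted on some computed cases of the class; for further cases it may hold less often.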